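We put the drawn structures on the board and read them slowly: `c1(Cl)ncc(cc1-c1cnc(F)cc1)OC[C@@H:3]1NCCC1.O=C1c2c(C(=O)[N:7]1[O:5])cccc2>>C1N[C:3](COc2cnc(c(-c3ccc(nc3)F)c2)Cl)CC1.[OH:5][N:7]1C(=O)c2c(C1=O)cccc2`. On the left stands the substrate. Its atom C3 sits in a saturated five-membered ring, bonded to the ring nitrogen, to a ring methylene, to the methylene of the aryloxy arm, and to H3. Its partner is the phthalimide oxyl, where O5 sits on N7 and N7 stands between two carbonyl groups. Across the arrow, H3-O5 forms and C3-H3 breaks. In kind, the step is a hydrogen atom transfer to the phthalimide N-oxyl radical.

What would we reason from these drawings alone? The forecaster was shown the drawings, the changing bonds, the method and the questions, but no number. The forecaster reasoned that the radical left at C3 would be tertiary. It expected strong help from the lone pair on the ring nitrogen, and it thought this would weaken the carbon-hydrogen bond to about the strength of the new oxygen-hydrogen bond. The oxyl oxygen should be electrophilic, and the amine carbon should be a good polar match for it, so charge transfer from the amine would lower the barrier. The aryloxy oxygen and the chloropyridine ring would pull against this a little. Binding between the two partners should survive only in part at the saddle point, and that would add to the barrier. For the geometry, the forecaster pictured a nearly symmetric, roughly linear transition state. It reasoned that oxygen-hydrogen bonds would be intrinsically shorter than carbon-hydrogen ones, so at equal bond order C3-H3 should be the longer distance.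

Now we turn to the calculation, and to the energies: barriers are counted from the two partners' complex, as gas-phase electronic energy. A neural network potential named OrbMol v2 yielded the energies and structures. The potential approximates ωB97M-V with def2-TZVPD. A small network taught on like steps at the potential's target DFT level adjusted the electronic energies and left the geometries unchanged.

How high is the climb? The transfer of H3 faces a 16.8 kcal/mol barrier. The blind forecast of 10.0 kcal/mol for the barrier lay 6.8 kcal/mol too low. Next comes an energy change of 7.0 kcal/mol from the first minimum to the last, where the products lie together as one complex. At this level, and counted from complex to complex, the step runs further uphill than the guess of about equal bond strengths would suggest. The start is one located arrangement of the partners, in one conformer, which need not be the lowest.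

Let us look at the bonds themselves. On the oxyl side we read N7-O5 measuring 1.25 Å at the path's reactant end, then N7-O5 measuring 1.32 Å at the transition state, and N7-O5 measuring 1.36 Å at the path's product end. For the bond that forms, the product gives us H3-O5 measuring 1.00 Å at the product end, and the saddle point has H3-O5 at 1.38 Å at the saddle point. The guess of 1.24 Å for H3-O5 proved 0.14 Å too short. For the bond that breaks, the reactant gives us C3-H3 measuring 1.10 Å at the path's start, and the saddle point has a C3-H3 length of 1.24 Å in the transition state. The guess of 1.29 Å for C3-H3 proved 0.05 Å too long. The electronic energies include no zero-point energy, and a hydrogen moves in this step.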